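In `CC[C:5](C)=[N+:9]=[N-:4].O=[N+]([O-])[CH:3]=[CH2:1]>>CC[C@@:5]1(C)[N:9]=[N:4][CH2:1][C@@H:3]1[N+](=O)[O-]`, the bonds that have to be made are C5-C3 and N4-C1, and no bond has to be broken outright. As drawn, from left to right, this step is a 1,3-dipolar cycloaddition of a diazo compound to an alkene. The diazo compound `CC[C:5](C)=[N+:9]=[N-:4]` carries its diazo group on C5, a carbon that also bears a methyl group and an ethyl group. The chain of three atoms runs from C5 through N9 to N4, with a formal positive charge on N9 and a formal negative charge on N4. The alkene `[CH2:1]=[CH:3][N+](=O)[O-]` has a double bond between C3 and C1; C3 bears the nitro group and one hydrogen, and C1 is a methylene end. The product `CC[C@@:5]1(C)[N:9]=[N:4][CH2:1][C@@H:3]1[N+](=O)[O-]` is one molecule with a ring of five atoms, made up of C5, N9, N4, C1 and C3. C5-C3 is a new bond between the diazo carbon and the nitro-bearing carbon, and N4-C1 is a new bond between the end nitrogen and the methylene carbon. C5-N9 drops to a single bond, and C3-C1 drops to a single bond. In the ring, N9 and N4 are joined by a double bond, and their formal charges are gone. C5 and C3 are drawn with a defined configuration in the product. One set of geometries, optimised at B3LYP-D3(BJ)/def2-SVP, serves both levels; electronic energies in the gas phase are used throughout; by reaction energy is meant the difference between the separate, relaxed molecules of the two sides. For this step the calculation gives a reaction energy of -38.8 kcal/mol at B3LYP-D3(BJ)/def2-SVP and of -45.1 kcal/mol at ωB97M-V/def2-TZVP: a shift of -6.3 kcal/mol. Over 719 counted steps of this class, the median shift is -5.9 kcal/mol and eight of ten fall between -7.4 kcal/mol and -4.4 kcal/mol; this step is among those counted and lies inside that span. Given a further step of the class, take 5.9 kcal/mol off its reaction energy at B3LYP-D3(BJ)/def2-SVP to estimate the one at ωB97M-V/def2-TZVP, give or take 1.5 kcal/mol, as far as that span reaches from the median; the margin is on the shift between the two levels alone, not on how accurate either level is. This step by the rule: -38.8 kcal/mol less 5.9 kcal/mol comes to -44.7 kcal/mol, against -45.1 kcal/mol at ωB97M-V/def2-TZVP; the two values lie 0.4 kcal/mol apart, inside the margin.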